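`C[C@H:2]1[CH:4]=[C:1](c2ccc(Br)cc2)[CH2:5][S:3]1(=O)=O>>C/[CH:2]=[CH:4]\[C:1](c1ccc(Br)cc1)=[CH2:5].O=[S:3]=O`

`C[C@H:2]1[CH:4]=[C:1](F)[CH2:5][S:3]1(=O)=O>>C/[CH:2]=[CH:4]\[C:1](F)=[CH2:5].O=[S:3]=O`

The pair shown is made of two reactions of a single class: from left to right as drawn, a cheletropic loss of sulfur dioxide from a 3-sulfolene to a diene each time.

Both reactions share one skeleton. The left-hand side of each is a single molecule, a five-membered ring of four carbon atoms and one sulfur atom, and that sulfur atom carries two oxygen atoms. In the ring, S3 is bonded to C2, which bears a methyl group, and to the methylene carbon C5; C4 and C1 complete the ring and are joined by its double bond. The right-hand side of each holds two molecules: sulfur dioxide, made of S3 and its two oxygen atoms, and an open-chain diene that contains the four former ring carbons. Two bonds break, C2-S3 and C5-S3, and the ring is gone. C2-C4 rises to a double bond, C1-C5 rises to a double bond, and C4-C1 drops to a single bond.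

The one group that is changed stands on C1: a 4-bromophenyl ring in the 4-bromophenyl member, a fluorine atom in the fluoro member. On the left-hand side, C1 is a carbon of the ring double bond, and the group sits next to C5 and C4, on an atom with no bond to S3. On the right-hand side, the group sits on C1 as an inner carbon of the diene, between C4 and the terminal carbon C5. C1 is itself an atom whose bonds change.

Either member's reaction energy is a difference between the separate, relaxed molecules of the two sides: right-hand side less left-hand side; reactants and products keep the structures optimised at B3LYP-D3(BJ)/def2-SVP, where their harmonic frequencies are computed as well; which member has the lower, that is the more negative, reaction energy is said only for differences above 1.0 kcal/mol; the level B3LYP-D3(BJ)/def2-SVP and the gas phase are common to the four reaction energies; free energy is meant at 298.15 K, with each molecule as an ideal gas at 1 atm; both reactions split one molecule into two; the entropy gained with the new free motion enters only the free energy, with a minus sign.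

Taken in electronic energy, the reaction energy is 12.3 kcal/mol in the 4-bromophenyl member's case and 5.5 kcal/mol in the fluoro member's, so that the fluoro member lies 6.8 kcal/mol lower.

In free energy the 4-bromophenyl member shows a reaction energy of -4.2 kcal/mol, the fluoro member one of -11.5 kcal/mol; the fluoro member's reaction energy is the lower of the two, by 7.3 kcal/mol.

On paper, the fluoro member's reaction forwards and the 4-bromophenyl member's backwards add up to an exchange, whose energy is the fluoro member's reaction energy less the 4-bromophenyl member's.

The 4-bromophenyl member's reaction energy shifts by -16.5 kcal/mol between electronic energy and free energy; the fluoro member's shifts by -17.0 kcal/mol; the difference reads -6.8 kcal/mol in electronic energy and -7.3 kcal/mol in free energy and so changes by 0.5 kcal/mol.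

In this class, where 365 pairs of 285 reactions are counted, a reaction energy shifts by 16.4 kcal/mol in the median, a difference by 0.4 kcal/mol (sizes only); eight in ten differences change by 0.8 kcal/mol at most; ranking is possible in electronic energy for 269 pairs: in free energy the ranking comes out the same in 248, opposite in none, too close to call in 21; this pair was itself counted.

If a further pair from the class is to be judged, estimate the difference in free energy by the one in electronic energy; eight times out of ten the two lie within 0.8 kcal/mol; the ranking is kept in 248 of 269 ranked pairs; the 0.4 kcal/mol of a difference compares with 16.4 kcal/mol for a reaction energy on its own: at least double; the counts compare one setting with the other and give no verdict on the harmonic treatment.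

Held against that rule, this pair's difference changes by 0.5 kcal/mol, within the rule's 0.8 kcal/mol; in electronic energy as in free energy, the lower reaction energy belongs to the fluoro member.

How often such an estimate holds was counted on some computed cases of the class; for further cases it may hold less often.

With the geometries unchanged, a better level, ωB97M-V/def2-TZVP, gives electronic reaction energies of +20.4 kcal/mol for the 4-bromophenyl member and +15.7 kcal/mol for the fluoro member. In free energy that makes +3.9 kcal/mol for the 4-bromophenyl member, which is uphill, not downhill.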